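I start with the ring of atoms in which the bonds change, and I write the step out in full: `C=C[N:5]=[N+:3]=[N-:6].COC(OC)[C:4](C)=[CH2:7]>>C=C[N:5]1[N:3]=[N:6][CH2:7][C@:4]1(C)C(OC)OC`. At the saddle point the reacting atoms form a ring of five atoms: N5, N3, N6, C7 and C4. I walk round it. N3 is the middle atom of the chain N5, N3, N6, and it carries the positive formal charge. N6 is the end atom, with the negative formal charge. N5 carries the vinyl group. C7 is the methylene end of the alkene. C4 carries a methyl group and the dimethoxymethyl group.

Now I commit to the bonds. Two bonds must form. N5-C4 forms, and N6-C7 forms. C4-C7 drops to a single bond. N5-N3 drops to a single bond. The drawn product is a ring of five atoms, with the vinyl group still on N5 and both substituents still on C4.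

The step drawn here, read from left to right, is a 1,3-dipolar cycloaddition of an azide to an alkene.

The structures tell me what changes. They leave three questions open. How high is the barrier at the level of the geometry? What do the other levels give? How far does each one stand from the level of the geometry?

The saddle point and the minima on both sides were optimised at B3LYP-D3(BJ)/def2-SVP. Every other level is a single point on those geometries. From here on, the level is B3LYP-D3(BJ)/def2-SVP in the gas phase, the energies are given in electronic energy and a barrier is counted from the separated molecules, unless something else is named.

I begin with the saddle point itself: the calculation gives an 11.6 kcal/mol barrier above the separated molecules, in electronic energy at B3LYP-D3(BJ)/def2-SVP in the gas phase.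

Now the other levels, one at a time, one functional after another, one basis set after another. The first single point yields a 19.1 kcal/mol barrier above the separated molecules, in electronic energy at B3LYP/6-31G(d)//B3LYP-D3(BJ)/def2-SVP in the gas phase. Next comes a 20.3 kcal/mol barrier above the separated molecules, in electronic energy at B3LYP/def2-SVP//B3LYP-D3(BJ)/def2-SVP in the gas phase. Then I have a 16.5 kcal/mol barrier above the separated molecules, in electronic energy at B3LYP-D3(BJ)/def2-TZVP//B3LYP-D3(BJ)/def2-SVP in the gas phase. The row closes with a 15.9 kcal/mol barrier above the separated molecules, in electronic energy at ωB97X-D/def2-SVP//B3LYP-D3(BJ)/def2-SVP in the gas phase.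

Now the two ends of the step, the two starting molecules and the ring product. What lies between them in energy? The optimised structures give a reaction energy of -30.1 kcal/mol between the separate, relaxed molecules of the two sides, in electronic energy at B3LYP-D3(BJ)/def2-SVP in the gas phase. I keep the same row, and the first single point yields a reaction energy of -22.8 kcal/mol between the separate, relaxed molecules of the two sides, in electronic energy at B3LYP/6-31G(d)//B3LYP-D3(BJ)/def2-SVP in the gas phase. Next comes a reaction energy of -21.7 kcal/mol between the separate, relaxed molecules of the two sides, in electronic energy at B3LYP/def2-SVP//B3LYP-D3(BJ)/def2-SVP in the gas phase. Then I have a reaction energy of -22.4 kcal/mol between the separate, relaxed molecules of the two sides, in electronic energy at B3LYP-D3(BJ)/def2-TZVP//B3LYP-D3(BJ)/def2-SVP in the gas phase. The row closes with a reaction energy of -37.3 kcal/mol between the separate, relaxed molecules of the two sides, in electronic energy at ωB97X-D/def2-SVP//B3LYP-D3(BJ)/def2-SVP in the gas phase.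

Back to the barrier, and to the third question. I measure each shift from the level of the geometry, in the same row. For the first single point, going from B3LYP-D3(BJ)/def2-SVP to B3LYP/6-31G(d)//B3LYP-D3(BJ)/def2-SVP, in electronic energy in the gas phase, raises the barrier, counted from the separated molecules, by 7.5 kcal/mol. Then the basis set changes: going from B3LYP-D3(BJ)/def2-SVP to B3LYP-D3(BJ)/def2-TZVP//B3LYP-D3(BJ)/def2-SVP, in electronic energy in the gas phase, raises the barrier, counted from the separated molecules, by 4.9 kcal/mol. Then the functional changes: going from B3LYP-D3(BJ)/def2-SVP to ωB97X-D/def2-SVP//B3LYP-D3(BJ)/def2-SVP, in electronic energy in the gas phase, raises the barrier, counted from the separated molecules, by 4.3 kcal/mol.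

One term stands apart, inside the level of the geometry. At B3LYP-D3(BJ)/def2-SVP, in electronic energy, the D3(BJ) dispersion term lowers the barrier, counted from the separated molecules, by 8.7 kcal/mol. Outside that comparison, ωB97M-V/def2-TZVP, which benchmarks usually find more accurate, gives this step a barrier of 18.9 kcal/mol and a reaction energy of -32.4 kcal/mol on the same geometries.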